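The forecaster thought of the six-membered ring on seeing `c12c(C(N3CCCn4c5[c:6]([cH:4][c:2]([O:5][CH2:8][CH:1]=[CH2:10])cc5)cc4[C@@H]3N2C)=O)cccc1>>[C@H]12N(C)c3ccccc3C(N2CCCn2c3[c:6](cc12)[C@@H:4]([CH2:10][CH:1]=[CH2:8])[C:2](=[O:5])C=C3)=O`: that ring would give up its benzene-like character, and the forecaster judged this loss to be the main cost of the step.

As drawn, O5 is bonded to C2 of that ring and to C8 of the allyl group, whose terminal alkene carbon is C10. C4 is the ring carbon between C2 and C6, and C6 belongs to the fusion with the five-membered nitrogen ring. In the product, C10 is bonded to C4, C4 is a tetrahedral centre, O5 is a carbonyl oxygen on C2, and C8 is the alkene end of the allyl group. The bond C8-O5 breaks and the new bond C10-C4 forms.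

Read left to right, the step is the Claisen rearrangement of an allyl aryl ether.

The forecaster assumed a plain phenyl ether as the reference for the barrier. To the forecaster, the fused pyrrole ring was electron-rich. The forecaster thought that C2-C4 had more double-bond character than a benzene bond, much as in a naphthalene. Attack at C4 should leave the pyrrole ring intact and conjugated with the new dienone. That conjugation should stabilize the product and the later part of the climb, and the forecaster expected a barrier somewhat below the phenyl case. The forecaster pictured a somewhat dissociative transition state, with bond breaking running ahead of bond formation. The forecaster reasoned that C8-O5 would be strongly stretched and that C10-C4 would be long.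

Behind both energies and geometries stands OrbMol v2 (a neural network potential). Barriers count from the minimum at the start of the path, as gas-phase electronic energy.

The rearrangement comes with a 0.9 kcal/mol reaction energy, between the minima at either end. For the climb the computation yields a barrier of 33.5 kcal/mol. The blind guess of 33.0 kcal/mol for the barrier proved 0.5 kcal/mol too low. A single initial conformer underlies the barrier.

Next comes the saddle point itself, and the bonds around the reacting atoms. GFN2-xTB gave the Wiberg bond orders. The saddle point shows C10-C4 with a bond order of 0.36 in the transition state and C8-O5 with a bond order of 0.37. The ring carbons around C4 have C2-C4 with a bond order of 1.23 and C6-C4 with a bond order of 1.20. On the oxygen side the structure has O5-C2 with a bond order of 1.40. In the allyl fragment appear C1-C8 with a bond order of 1.45 and C10-C1 with a bond order of 1.47.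

Now the lengths of the two bonds that are made and broken. The reactant has C8-O5 of length 1.43 Å at the start of the path. The optimised saddle point has C8-O5 of length 2.00 Å at the saddle point. The forecast of 2.15 Å for C8-O5 turned out 0.15 Å too long.

Turning to the new bond, the product has C10-C4 at 1.55 Å in the path's last minimum. The saddle point shows C10-C4 of length 2.15 Å in the transition state, and the guess of 2.30 Å for C10-C4 proved 0.15 Å too long. The potential imitates ωB97M-V in def2-TZVPD. A correction fitted to DFT on similar steps lowered the energy of the saddle point by three tenths of a kcal/mol.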